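Beside the reacting atoms the drawing shows two carbonyl groups side by side, a ring oxygen and a biphenyl group: `N#Cc1ccc(-c2ccc([C:6]3=[CH:7][C:8](=[O:10])[C:4](=[O:5])[O:2]3)cc2)cc1>>N#Cc1ccc(-c2ccc([C:6]([CH:7]=[C:8]=[O:10])=[O:2])cc2)cc1.[C-:4]#[O+:5]`. The step drawn here, read from left to right, is a loss of carbon monoxide from a furan-2,3-dione to an alpha-oxoketene.

The reactant is built on a five-membered ring. A biphenyl group hangs from that ring, and the second ring of the biphenyl carries a cyano group, para to the link between the two aromatic rings. Going round by the labels, O2 is the ring oxygen, bonded to C4 and C6. C4 carries the carbonyl oxygen O5 and is bonded to C8. C8 carries the carbonyl oxygen O10 and is bonded to C7. C7 bears one hydrogen and a double bond to C6, and C6 bears the biphenyl group.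

The product side has two molecules. Two bonds break, O2-C4 and C4-C8, and these cuts free C4 with O5 on it as carbon monoxide. The drawing joins no new pair of atoms. C4-O5 is drawn double in the reactant and triple in carbon monoxide, with a formal negative charge on C4 and a formal positive charge on O5. The other product is an open chain. In it, O2-C6 rises to a double bond, which makes C6 a ketone carbon bearing the biphenyl group. C7-C6 drops to a single bond and C8-C7 rises to a double bond, which leaves C8 as the ketene carbon, double-bonded to both C7 and O10.

The comparison is of electronic energies in the gas phase; one set of geometries, optimised at B3LYP-D3(BJ)/def2-SVP, serves both levels; each reaction energy is taken between the separate, relaxed molecules of the two sides. The reaction energy of this step is 22.2 kcal/mol at B3LYP-D3(BJ)/def2-SVP, 14.0 kcal/mol at ωB97M-V/def2-TZVP: a shift of -8.2 kcal/mol. In this class, with 350 steps counted, the median shift is -8.0 kcal/mol and eight of ten fall between -8.7 kcal/mol and -6.3 kcal/mol; this step is among those counted and lies inside that span. For a further step of this class, its reaction energy at B3LYP-D3(BJ)/def2-SVP less 8.0 kcal/mol stands for the one at ωB97M-V/def2-TZVP; the margin is 1.7 kcal/mol, that span's farthest reach from its median; the margin is on the shift between the two levels alone, not on how accurate either level is. On this step: 22.2 kcal/mol less 8.0 kcal/mol gives 14.2 kcal/mol; at ωB97M-V/def2-TZVP the calculation gives 14.0 kcal/mol, 0.2 kcal/mol away, inside the margin.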